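A ring of six atoms at the saddle point holds every bond that changes in this step, and the reaction as drawn is `[H]/[N:6]=[CH:3]/[CH:1]=[CH:2]/N.C=[CH:7]C>>C=[C:7](C)[CH:2](N)/[CH:1]=[CH:3]\[NH2:6]`. This step is classed by the bonds that change in it: a carbon-carbon bond forms, a hydrogen-nitrogen bond forms, a carbon-hydrogen bond breaks, a carbon-carbon single bond becomes a double bond, a carbon-carbon double bond becomes a single bond and a carbon-nitrogen double bond becomes a single bond; the other members are steps that start from two molecules, taken from a public data set and computed anew, that share this pattern. For the class it counts which bonds change and which of them share an atom, nothing else in the molecules; no member has more than 9 non-hydrogen atoms.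

What are the two molecules? One of them, `[H]/[N:6]=[CH:3]/[CH:1]=[CH:2]/N`, is an open chain of three carbons, C3, C1 and C2, with a nitrogen at each end. At one end N6 carries one hydrogen and is double-bonded to C3, which bears a hydrogen and a single bond to C1. C1 also bears a hydrogen and is double-bonded to C2. At the other end C2 bears a hydrogen and an amino group. The other molecule, `C=[CH:7]C`, is propene: its central carbon C7 carries H7 and a methyl group and is double-bonded to a methylene end.

Which bonds change between these atoms? C2-C7 forms and joins the two molecules. C7-H7 breaks, and N6-H7 forms, which passes H7 from carbon to nitrogen. Along the chain, N6-C3 drops to a single bond, C1-C3 rises to a double bond and C2-C1 drops to a single bond.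

What is new in the product, `C=[C:7](C)[CH:2](N)/[CH:1]=[CH:3]\[NH2:6]`? C2 now bears four single bonds: to its amino group, its hydrogen, C1 and C7. C7 bears C2 in the place of H7, and N6 has become an amino group on C3.

B3LYP-D3(BJ)/def2-SVP for energies, geometries and harmonic frequencies alike, ideal gases at 298.15 K and 1 atm each; in this class two molecules meet at the saddle point, and barriers count from the separated molecules. To the electronic barrier are added the changes in zero-point energy and thermal enthalpy and the entropy term, which is minus the temperature times the change in entropy. A correction of +11.1 kcal/mol leads from this step's barrier of 31.2 kcal/mol in electronic energy to 42.3 kcal/mol in free energy. +13.0 kcal/mol is the entropy term by itself: where two molecules moved and turned freely, one unit does so at the saddle point, and the rest has become vibration. Counted over 48 of the class's steps, the correction has a median of +10.1 kcal/mol; the middle four fifths reach from +8.0 kcal/mol to +11.2 kcal/mol; the step told here lies inside that range. An estimate for a further step of the class: its electronic barrier and 10.1 kcal/mol on top, give or take 2.1 kcal/mol; at least four counted steps in five bear that out. This step's own sum, 41.3 kcal/mol, misses the computed 42.3 kcal/mol by 1.0 kcal/mol: inside the margin. This step's electronic barrier is better taken from ωB97M-V/def2-TZVP, which on the same geometries gives 38.4 kcal/mol.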